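`Br[C:7]([CH:2]=[CH2:4])=[CH2:9].FC(F)(F)[CH:1]=[O:3]>>FC(F)(F)[C@@H:1]1[CH2:9][C:7](Br)=[CH:2][CH2:4][O:3]1`

`Br[C:7]([CH:2]=[CH2:4])=[CH2:9].C[CH:1]=[O:3]>>C[C@H:1]1[CH2:9][C:7](Br)=[CH:2][CH2:4][O:3]1`

The two reactions drawn here belong to one class: read from left to right, each is a hetero-Diels-Alder reaction of a diene with a heterodienophile.

The trifluoromethyl member and the methyl member differ in one group on the aldehyde carbon C1: a trifluoromethyl group in the one, a methyl group in the other. The diene is the same molecule in both, a butadiene with a bromine atom on C7. Its carbon chain runs C9, C7, C2, C4, with double bonds at C9-C7 and C2-C4 and methylene ends at C9 and C4. The partner is trifluoroacetaldehyde in the trifluoromethyl member and acetaldehyde in the methyl member, and its carbon-oxygen double bond is C1-O3. Two bonds form in each reaction: C9-C1 forms between a diene end and the aldehyde carbon, and C4-O3 forms between the other diene end and the aldehyde oxygen. No two atoms come fully apart. C1-O3 drops to a single bond, C9-C7 drops to a single bond, C2-C4 drops to a single bond, and C7-C2 rises to a double bond. The changed group sits directly on C1, an atom that gains a bond. Each product is a ring of six atoms: O3, C1, C9, C7, C2 and C4. Bromine stays on C7, now part of the ring double bond, and C1 carries the trifluoromethyl or methyl group beside O3.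

One set of geometries, from B3LYP-D3(BJ)/def2-SVP, serves both levels; a gap is called only where it is larger than 1.0 kcal/mol; the zero of both barriers is the separated molecules; the kind of energy and the medium stay the same throughout: electronic energy, in the gas phase.

At B3LYP-D3(BJ)/def2-SVP, the trifluoromethyl member has a barrier of 11.2 kcal/mol and the methyl member one of 21.4 kcal/mol; the trifluoromethyl member's is the lower by 10.2 kcal/mol.

At B3LYP-D3(BJ)/def2-TZVP the calculation gives 15.3 kcal/mol for the trifluoromethyl member and 24.6 kcal/mol for the methyl member: the trifluoromethyl member has the lower barrier, by 9.3 kcal/mol.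

The barriers move by +4.1 kcal/mol for the trifluoromethyl member and by +3.2 kcal/mol for the methyl member between B3LYP-D3(BJ)/def2-SVP and B3LYP-D3(BJ)/def2-TZVP: the gap (the methyl member's barrier less the trifluoromethyl member's) goes from +10.2 kcal/mol to +9.3 kcal/mol and so moves by 0.9 kcal/mol.

Over 509 counted pairs, made of 516 reactions of this class, the median size of a barrier's move is 3.8 kcal/mol, that of a gap's move 0.3 kcal/mol; 0.9 kcal/mol or less is the move of eight gaps in ten; of the 357 pairs whose gap is called at B3LYP-D3(BJ)/def2-SVP, the order at B3LYP-D3(BJ)/def2-TZVP is the same in 334, the reverse in 1 and too close to call in 22; the count takes in this pair too.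

For a further pair of this class, carry the gap over from B3LYP-D3(BJ)/def2-SVP to B3LYP-D3(BJ)/def2-TZVP unchanged and allow 0.9 kcal/mol, which covers eight cases of ten; a barrier by itself moves by 3.8 kcal/mol in the median, at least twice as far as a gap (0.3 kcal/mol); what is counted is what the change of level does to a pair's gap, not the error of either level.

This pair's gap moves by 0.9 kcal/mol, within the allowance of 0.9 kcal/mol; the order of the two holds, with the trifluoromethyl member the lower at B3LYP-D3(BJ)/def2-SVP as at B3LYP-D3(BJ)/def2-TZVP.

How often such an estimate holds was counted on some computed cases of the class; for further cases it may hold less often.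

Each member's transition state is the exo one; the endo paths are not compared here.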